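Start with the drawing: `CS[C@@H]1[C@@H](C)[C@@H:4]2[CH:3]=[N:7][C@H:2]1[N:9]=[N:1]2>>CS[C@@H]1[C@@H](C)[CH:4]=[CH:3][N:7]=[CH:2]1.[N:1]#[N:9]`. The reacting carbons are the two bridgeheads, C2 and C4, and each carries one hydrogen and no other group. The methylthio group sits on the ring carbon joined to C2. The methyl group sits on the ring carbon joined to C4. Those two substituted carbons are bonded to each other and make up one bridge. The second bridge is C3 and N7, joined by a double bond, and the third is N1 and N9, also joined by a double bond.

Reading across the arrow, C4-N1 and N9-C2 break, and the nitrogen pair leaves as dinitrogen, with N1-N9 rising to a triple bond. In the six-membered ring that stays, C4-C3 rises to a double bond and C2-N7 rises to a double bond, while N7-C3 drops to a single bond. Both substituents stay on their saturated carbons.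

As drawn, from left to right, this step is a retro-Diels-Alder loss of dinitrogen from the bridged adduct of an azine and an alkene or allene.

The forecaster reasoned that the two breaking bonds were lined up for one concerted motion. The forecaster assumed that a stable leaving molecule would make the loss easy. The barrier was expected to stay below what losing an alkene or a diene would cost. The forecaster reasoned that forming dinitrogen should release energy, and that the conjugation gained in the ring should add to it.

For a chemist weighing this step, the first thing to settle is what the word barrier refers to. Unless something else is named, barriers are counted from the reactant at its lowest located minimum and given in electronic energy, in the gas phase, at ωB97M-V/def2-TZVP//B3LYP-D3(BJ)/def2-SVP.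

The calculation gives a barrier of 10.2 kcal/mol at ωB97M-V/def2-TZVP//B3LYP-D3(BJ)/def2-SVP in the gas phase, in electronic energy, above the reactant at its lowest located minimum. The blind forecast of 17.0 kcal/mol for the barrier in electronic energy above the reactant at its lowest located minimum at ωB97M-V/def2-TZVP//B3LYP-D3(BJ)/def2-SVP in the gas phase turned out 6.8 kcal/mol too high.

The count can start elsewhere too, and one alternative yields a barrier of 10.2 kcal/mol at ωB97M-V/def2-TZVP//B3LYP-D3(BJ)/def2-SVP in the gas phase, in electronic energy, above the minimum at the reactant end of the path.

Now keep the geometries and swap the method. One set of structures, the saddle point and the minima on both sides as optimised at B3LYP-D3(BJ)/def2-SVP, gives a barrier in electronic energy above the reactant at its lowest located minimum in the gas phase of 7.0 kcal/mol at B3LYP-D3(BJ)/def2-SVP, 9.6 kcal/mol at PBE0-D3(BJ)/def2-TZVP, 10.7 kcal/mol at ωB97X-D/6-311+G(d,p), 10.5 kcal/mol at ωB97X-D/def2-TZVP and 10.2 kcal/mol at ωB97M-V/def2-TZVP.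

The same comparison can be taken one method at a time. Set against B3LYP-D3(BJ)/def2-SVP, PBE0-D3(BJ)/def2-TZVP//B3LYP-D3(BJ)/def2-SVP raises the barrier, counted from the reactant at its lowest located minimum, by 2.6 kcal/mol; both barriers are in electronic energy in the gas phase. Set against B3LYP-D3(BJ)/def2-SVP, ωB97X-D/6-311+G(d,p)//B3LYP-D3(BJ)/def2-SVP raises the barrier, counted from the reactant at its lowest located minimum, by 3.7 kcal/mol; both barriers are in electronic energy in the gas phase. Keeping that functional and changing the basis set, set against B3LYP-D3(BJ)/def2-SVP, ωB97X-D/def2-TZVP//B3LYP-D3(BJ)/def2-SVP raises the barrier, counted from the reactant at its lowest located minimum, by 3.5 kcal/mol; both barriers are in electronic energy in the gas phase.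

Solvent comes last, and four continuum treatments are on hand. Going from the gas phase to a conductor-like polarizable continuum model of toluene at B3LYP-D3(BJ)/def2-SVP, in electronic energy, moves the barrier, counted from the reactant at its lowest located minimum, by 1.0 kcal/mol: the two values count as about the same. With the other model of that solvent, going from the gas phase to the SMD (solvation model based on density) continuum model of toluene at B3LYP-D3(BJ)/def2-SVP, in electronic energy, raises the barrier, counted from the reactant at its lowest located minimum, by 1.2 kcal/mol. Turning to the second solvent, going from the gas phase to a conductor-like polarizable continuum model of acetonitrile at B3LYP-D3(BJ)/def2-SVP, in electronic energy, raises the barrier, counted from the reactant at its lowest located minimum, by 1.7 kcal/mol. Its other model completes the set: going from the gas phase to the SMD (solvation model based on density) continuum model of acetonitrile at B3LYP-D3(BJ)/def2-SVP, in electronic energy, raises the barrier, counted from the reactant at its lowest located minimum, by 2.3 kcal/mol.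

Where the step leads is the last question. The path ends with a -36.6 kcal/mol reaction energy at ωB97M-V/def2-TZVP//B3LYP-D3(BJ)/def2-SVP in the gas phase, in electronic energy, between the minima at the two ends of the path. The same ends give a -34.6 kcal/mol reaction energy at B3LYP-D3(BJ)/def2-SVP in the gas phase, in electronic energy, between the minima at the two ends of the path. The step also carries a -35.2 kcal/mol reaction energy at ωB97M-V/def2-TZVP//B3LYP-D3(BJ)/def2-SVP in the gas phase, in electronic energy, between the separate, relaxed molecules of the two sides. The blind forecast of -52.0 kcal/mol for the reaction energy in electronic energy between the separate, relaxed molecules of the two sides at ωB97M-V/def2-TZVP//B3LYP-D3(BJ)/def2-SVP in the gas phase turned out 16.8 kcal/mol too low.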